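`C/[N:2]=[N+:5](\C)[N-:7]C(=O)C(F)(F)F.C1[CH:3]=[CH:9]1`

Study notes, one step. Bonds to make: N2-C3 and N7-C9. Here is the reaction as drawn: `C/[N:2]=[N+:5](\C)[N-:7]C(=O)C(F)(F)F.C1[CH:3]=[CH:9]1>>C[N:2]1[N:5](C)[N:7](C(=O)C(F)(F)F)[C@H:9]2C[C@@H:3]12`. As drawn, from left to right, this step is a 1,3-dipolar cycloaddition of an azimine to an alkene.

Reading the drawing. The atoms N2, N5 and N7 make a chain of three nitrogens. N2 carries a methyl group and is double-bonded to N5; N5 carries the other methyl group and the formal plus charge; N7 carries the formal minus charge and the carbonyl group that bears the trifluoromethyl group. The alkene is a three-membered ring: C3 and C9 are joined by the double bond, and a methylene group closes the ring. N2 and N7 are the two ends of the chain, and N5 sits in the middle, bonded to neither carbon in the product.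

Nothing drawn breaks outright: N2-N5 drops to a single bond, and C3-C9 drops to a single bond. N5-N7 is drawn single on both sides. In the product, N2, N5, N7, C9 and C3 make a five-membered ring, which shares C3-C9 with the three-membered ring, and the formal charges are gone. The methyl groups stay on N2 and N5, and the carbonyl group stays on N7. The transition state is endo, and its reacting atoms form a ring of five atoms.

Two conventions to keep straight from here on. What follows is electronic energy at B3LYP-D3(BJ)/def2-SVP in the gas phase wherever nothing else is named, with each barrier counted from the complex of the two partners. Bond orders are Wiberg bond orders in the IAO basis. The path has a single stage.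

Where on that path does the transition state lie? The transition state comes at 37% of the stretch of the path in which the bonds change, and judged by how far the bond changes have come, the transition state is early. At that point, keep an eye on N2, C3, N7 and C9: 37% into the stretch of the path in which the bonds change, the electronic energy at B3LYP-D3(BJ)/def2-SVP in the gas phase stands at 5.1 kcal/mol above the complex of the two partners; N2-C3 is 2.18 Å long (bond order 0.31), N7-C9 is 2.25 Å long (0.26).

How high is the barrier itself? The calculation gives a barrier of 5.1 kcal/mol in electronic energy above the complex of the two partners at B3LYP-D3(BJ)/def2-SVP in the gas phase, with a barrier of 8.7 kcal/mol in electronic energy above the complex of the two partners at ωB97M-V/def2-TZVP//B3LYP-D3(BJ)/def2-SVP in the gas phase right beside it.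

Then N2-C3 and N7-C9 once more: 98% into the stretch of the path in which the bonds change, the electronic energy at B3LYP-D3(BJ)/def2-SVP in the gas phase stands at 35.0 kcal/mol below the complex of the two partners; N2-C3 is 1.51 Å long (bond order 0.97), N7-C9 is 1.59 Å long (0.88).

The point at 98% of that stretch is not the path's end: its energy stands 18.7 kcal/mol above the minimum at the product end of the path. The step as a whole comes with a reaction energy in electronic energy between the minima at the two ends of the path at B3LYP-D3(BJ)/def2-SVP in the gas phase that comes to -53.7 kcal/mol.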